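Notes to self on the ring opening of `O=C1C=[C-][NH+]=C1` to `C#CNC=C=O`. What the forecaster could see: the two drawn structures, the bonds that change, the method and the medium. What it could not see: any energy, any length, any bond order from the calculation.

Start from the drawing, with labels: `[O:4]=[C:2]1[CH:6]=[C-:1][NH+:9]=[CH:8]1>>[O:4]=[C:2]=[CH:8][NH:9][C:1]#[CH:6]`. The reactant is a five-membered ring holding C2, C6, C1, N9 and C8, with O4 attached to C2 from outside. C1 carries a formal negative charge and its neighbour N9 a formal positive one. In the product the ring is gone. C2-C6 breaks. C1-C6 goes from a drawn double bond to a drawn triple bond, C8-C2 rises to a double bond, and N9-C8 drops to a single bond. Both formal charges have vanished in the open chain, and N9 keeps its hydrogen and links the two unsaturated ends.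

Now the forecast. The forecaster reasoned that the separated charges next to each other in the ring drive the step. It pictured the electrons of the stretching ring bond moving toward the carbonyl carbon while the lone pair on C1 would fold into the neighbouring carbon-carbon multiple bond. The forecaster thought that the oxygen and the nitrogen would both help, so the barrier should come out below that of a plain carbon-carbon homolysis. It also expected that the bond would have to stretch a good way before the new pi systems could pay back, so the barrier should still be of middling height. The forecaster argued that a fair part of the charge reorganisation should come before full cleavage, so it expected a central transition state with the ring bond stretched past single-bond length but not yet apart.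

On to the computed structures, geometry to begin with. The optimised ring has a C2-C6 distance of 1.48 Å at the reactant end of the path, and the saddle point, which carries a single imaginary frequency of 619i cm-1, has a C2-C6 distance of 1.98 Å at the transition state. For that distance, the forecast of 2.15 Å for C2-C6 was 0.17 Å too long.

Next question: how high is the climb? A convention to fix beforehand: what follows is electronic energy at ωB97M-V/def2-TZVP on geometries from B3LYP-D3(BJ)/def2-SVP in the gas phase wherever nothing else is named, with each barrier counted from the minimum at the reactant end of the path. The calculation finds a barrier of 22.9 kcal/mol in electronic energy above the minimum at the reactant end of the path at ωB97M-V/def2-TZVP//B3LYP-D3(BJ)/def2-SVP in the gas phase. The blind forecast of 28.0 kcal/mol for the barrier in electronic energy above the minimum at the reactant end of the path at ωB97M-V/def2-TZVP//B3LYP-D3(BJ)/def2-SVP in the gas phase was 5.1 kcal/mol too high. The other end of the path is reached with a reaction energy in electronic energy between the minima at the two ends of the path at ωB97M-V/def2-TZVP//B3LYP-D3(BJ)/def2-SVP in the gas phase that comes to -11.1 kcal/mol.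

Then the electronic side of the saddle point. Another convention: bond orders are Wiberg bond orders in the IAO basis and charges are IAO charges, at B3LYP-D3(BJ)/def2-SVP. The bond that opens the ring shows a C2-C6 bond order of 0.43 at the transition state, and C2-C6 has made 60% of its change in bond order. Around the chain the other changing bonds show a C1-C6 bond order of 2.26, a C8-C2 bond order of 1.44 and an N9-C8 bond order of 1.11. The carbonyl bond stands at a C2-O4 bond order of 1.87. As for the course of the path, along the path the bonds change in one stage. Where the saddle point sits along it: the blind forecast that the transition state would be central does not hold: the saddle point is late.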